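`c1ccc([N+:3](=[CH2:6])[O-:8])cc1.C[C:5]#[CH:1]`

Which bonds between C6, C5, O8 and C1 have to be made, and which have to be broken, in `c1ccc([N+:3](=[CH2:6])[O-:8])cc1.C[C:5]#[CH:1]>>C[C:5]1=[CH:1][O:8][N:3](c2ccccc2)[CH2:6]1`?

As drawn, from left to right, this step is a 1,3-dipolar cycloaddition of a nitrone to an alkyne.

What stands on the left? `[CH2:6]=[N+:3]([O-:8])c1ccccc1` is the nitrone: C6 is its methylene end, with two hydrogens and a double bond to N3. N3 carries the phenyl group and the formal positive charge, and O8 carries the formal negative charge. `[CH:1]#[C:5]C` is propyne: C5 and C1 share the triple bond, C5 bears the methyl group, and C1 is the terminal carbon with one hydrogen.

What is new on the right? Two bonds form, C6-C5 and O8-C1. The two molecules have become one, `CC1=CON(c2ccccc2)C1`, and it contains a ring of five atoms.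

Which end meets which? As drawn, the methylene carbon of the nitrone joins the alkyne carbon that bears the methyl group, and the nitrone oxygen joins the terminal alkyne carbon.

What is gone from the left side? The drawing shows two multiple bonds that lose one bond each: C6-N3 drops to a single bond, and C5-C1 drops to a double bond. The formal charges on N3 and O8 are gone as well, and the product is drawn with none.

The level is B3LYP-D3(BJ)/def2-SVP in the gas phase, for geometries and harmonic frequencies too; a reaction energy here is the product side's energy less the reactant side's, taken between the separate, relaxed molecules of the two sides; the class is one in which two molecules become one; free energies are for ideal gases at 298.15 K, each species at 1 atm.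

The correction of this step is +15.9 kcal/mol: its reaction energy is -52.9 kcal/mol in electronic energy and -37.0 kcal/mol in free energy.

+12.6 kcal/mol is the entropy term by itself: two freely moving molecules have become one, which trades translation and rotation for vibration; beside the entropy term stands +3.3 kcal/mol of zero-point energy and thermal enthalpy.

Leaving the class aside and counting all 22,021 computed steps in which two molecules become one, none larger than 28 non-hydrogen atoms, the corrections have their median at +18.1 kcal/mol; +16.1 kcal/mol to +19.7 kcal/mol holds four in five; so a step of no known class is estimated by its electronic reaction energy plus 18.1 kcal/mol, with 2.0 kcal/mol as the margin. That margin comes from the classes counted, most of them cycloadditions, and does not hold for every class: many steps that join two molecules add only about 15 kcal/mol.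

Within the class, over 422 counted steps, the correction has its median at +16.9 kcal/mol; +15.4 kcal/mol to +18.3 kcal/mol holds four of five; this step's own correction lies inside that range.

For a further step of the class: add 16.9 kcal/mol to its electronic reaction energy to obtain the one in free energy; margin 1.5 kcal/mol (how far that range reaches from its median); the margins told here describe the correction's spread, not the reaction energy's accuracy.

This step by the coarser rule: -34.8 kcal/mol, against -37.0 kcal/mol from the calculation, a gap of 2.2 kcal/mol, outside that rule's margin of 2.0 kcal/mol.

With the class known, -52.9 kcal/mol plus 16.9 kcal/mol comes to -36.0 kcal/mol, which leaves 1.0 kcal/mol to the computed -37.0 kcal/mol, inside the class's margin of 1.5 kcal/mol; here the class's rule comes nearer.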